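On seeing `C[Si](C)(C)C/[C:1](=[N:5]\C)[N:6]=[N+:2]=[N-:7]>>C[Si](C)(C)C[c:1]1[n:5](C)[n:7][n:2][n:6]1`, the forecaster thought at once of the lone pair on N5 swinging over to attack N7. Read the drawing with me before we follow that thought. C1 carries the trimethylsilylmethyl group and stands between two nitrogens: N5, joined to it by a double bond and bearing a methyl group, and N6, the near end of the azide chain. That chain runs N6, N2, N7, with the formal positive charge on N2 and the formal negative charge on N7. On the right of the arrow the product holds a ring of five atoms, with a methyl group on one of its nitrogens. Which bond is new? You can read it straight off: N5-N7 forms, and no bond is drawn as breaking.

The step drawn here, read from left to right, is an azide-tetrazole ring closure.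

What should such a closure cost? The forecaster reasoned from the drawn geometry. It thought the methyl group on N5 lay on the side away from the azide chain, which would leave the lone pair of N5 already aimed at N7. The forecaster expected that no isomerization of the imine would be needed before closure. It argued that the trimethylsilylmethyl group should push a little electron density toward N5, and that the methyl group on N5 should do the same. The forecaster reasoned that both groups would make N5 a better nucleophile. It expected the bending of the azide at N2 to cost energy. The forecaster judged that closures of this family go easily at mild temperatures. It reasoned that the donating groups and the favourable start should pull its estimate down a little.

And the new bond at the top of the path? The forecaster thought about the two ends of its course: the open separation in the reactant and the finished bond in the ring. It reasoned that the forming bond should be long but clearly developing, and it assumed that closures of this kind have a typical distance at that point. What would the whole transition state look like? The forecaster concluded that this distance and a partly bent azide would put the transition state midway along the path, a central one.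

Now leave the forecast and open the calculation. What stands at the top of the path? The saddle point has a single imaginary frequency of 277i cm-1, and along the path the bonds change in one stage.

You need one convention before any energy: the level is ωB97M-V/def2-TZVP//B3LYP-D3(BJ)/def2-SVP in the gas phase and the energies are given in electronic energy with zero-point energy, unless something else is named; a barrier is counted from the reactant at its lowest located minimum. What does the whole step come to? The calculation arrives at a reaction energy of -21.1 kcal/mol in electronic energy with zero-point energy between the separate, relaxed molecules of the two sides at ωB97M-V/def2-TZVP//B3LYP-D3(BJ)/def2-SVP in the gas phase. And how high is the climb on the way there? The barrier in electronic energy with zero-point energy above the reactant at its lowest located minimum in the gas phase, always with the saddle point and the minima on both sides as optimised at B3LYP-D3(BJ)/def2-SVP, comes to 12.7 kcal/mol at B3LYP-D3(BJ)/def2-SVP, 13.3 kcal/mol at B3LYP-D3(BJ)/def2-TZVP, 15.1 kcal/mol at M06-2X/6-311+G(d,p), 13.3 kcal/mol at PBE0-D3(BJ)/def2-TZVP and 13.2 kcal/mol at ωB97M-V/def2-TZVP. The blind forecast of 17.0 kcal/mol for the barrier in electronic energy with zero-point energy above the reactant at its lowest located minimum at ωB97M-V/def2-TZVP//B3LYP-D3(BJ)/def2-SVP in the gas phase lies 3.8 kcal/mol over the calculated value.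

Where does the forming bond stand? The computed path has N5-N7 measuring 1.35 Å at the product end of the path, and it has N5-N7 measuring 2.19 Å at the transition state. The forecast of 2.05 Å for N5-N7 is 0.14 Å shorter than the calculated value and counts as a hit.

How far have the bonds come at the saddle point? As a gauge, by bond order is meant the Wiberg bond order in the IAO basis, by charge the IAO charge, at B3LYP-D3(BJ)/def2-SVP. The saddle point shows a bond order of 0.32 for N5-N7 at the transition state, and N5-N7 has covered 24% of the way to its product bond order. Around the ring you then find a bond order of 1.08 for C1-N6, a bond order of 1.74 for N5-C1 and a bond order of 2.20 for N2-N7.

Now the charges on the two ends of the new bond, each reactant value beside its saddle-point value. One end carries -0.34 e on N5 at the reactant end of the path, then -0.26 e on N5 at the transition state. The other end carries -0.14 e on N7 at the reactant end of the path, then -0.08 e on N7 at the transition state.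

That leaves the place of the saddle point along the path. The blind forecast that the transition state would be central does not hold: the saddle point is early.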